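`Cl[C:1]#[N+:3][O-:7].C/[N:9]=[CH:6]/CC(F)F>>C[N:9]1[C:1](Cl)=[N:3][O:7][C@@H:6]1CC(F)F`

`Cl[C:1]#[N+:3][O-:7].C/[N:9]=[CH:6]/CC(F)(F)F>>C[N:9]1[C:1](Cl)=[N:3][O:7][C@@H:6]1CC(F)(F)F`

One class holds both reactions shown: taken from left to right as drawn, either one is a 1,3-dipolar cycloaddition of a nitrile oxide to an imine.

Both members share one left-hand partner, the nitrile oxide, in which C1 bears the chlorine and a triple bond to N3, and N3 bears O7, with a formal positive charge on N3 and a formal negative charge on O7. The other left-hand partner in each member is an imine: N9 carries a methyl group and a double bond to C6, and C6 carries one hydrogen and a side chain. Each right-hand side is a single molecule with a ring of five atoms, running N9, C1, N3, O7, C6 and back to N9. The new bonds are C1-N9 and O7-C6. The triple bond C1-N3 stands as a double bond on the right-hand side, and the double bond N9-C6 stands as a single bond there. The formal charges on N3 and O7 are gone. The one group that is changed ends the side chain: a difluoromethyl group in the difluoromethyl member, a trifluoromethyl group in the trifluoromethyl member. On each side of both reactions this group is joined to a methylene carbon, and the methylene carbon is joined to C6, so the changed group stands further off from the atoms whose bonds change, with that methylene carbon between it and C6.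

The four reaction energies are electronic energies, computed for the gas phase; structures are not part of the comparison: reactants and products are those optimised at B3LYP-D3(BJ)/def2-SVP for both levels; lower means further towards the negative; at 1.0 kcal/mol or less apart, two reaction energies are too close to call; for both members the reaction energy is taken between the separate, relaxed molecules of the two sides, right-hand side less left-hand side.

At M06-2X/def2-TZVP the reaction energy of the difluoromethyl member is -53.0 kcal/mol and that of the trifluoromethyl member -51.5 kcal/mol: a difference of 1.5 kcal/mol, and the difluoromethyl member lies lower.

The difluoromethyl member has a reaction energy of -55.9 kcal/mol at ωB97M-V/def2-TZVP, the trifluoromethyl member one of -54.9 kcal/mol, 1.0 kcal/mol from each other: no lower member is named.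

Run the trifluoromethyl member's reaction forwards and the difluoromethyl member's backwards, on paper: the energy of that exchange is the trifluoromethyl member's reaction energy less the difluoromethyl member's.

On going from M06-2X/def2-TZVP to ωB97M-V/def2-TZVP the reaction energy of the difluoromethyl member shifts by -2.9 kcal/mol, the one of the trifluoromethyl member by -3.4 kcal/mol; with its sign, the difference is +1.5 kcal/mol before and +1.0 kcal/mol after the change, 0.5 kcal/mol apart.

Within the class (79 counted pairs from 66 reactions), 0.9 kcal/mol is the median size of a difference's change, 2.7 kcal/mol that of a reaction energy's shift; in eight pairs out of ten the change is 1.3 kcal/mol or less; for the 64 pairs that can be ranked at M06-2X/def2-TZVP, the ranking at ωB97M-V/def2-TZVP is the same in 57, reversed in none and too close to call in 7; this pair was itself counted.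

For one more pair from the class, the difference at ωB97M-V/def2-TZVP can be put equal to the one at M06-2X/def2-TZVP, a rule that is off by 1.3 kcal/mol or less eight times out of ten; the lower member stays the lower in 57 of 64 pairs that can be ranked; one reaction energy alone shifts by 2.7 kcal/mol in the median, at least double the 0.9 kcal/mol of a difference; the accuracy of either level is not what these counts test.

For this pair the rule is off by 0.5 kcal/mol, a miss within the 1.3 kcal/mol that covers eight pairs in ten; the difluoromethyl member lies lower at M06-2X/def2-TZVP, while at ωB97M-V/def2-TZVP no lower member can be named.

How often such an estimate holds was counted on some computed cases of the class; for further cases it may hold less often.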